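Start with what is on the page: `O=c1o[cH:3][cH:6][cH:8][cH:9]1.C/[CH:2]=[CH:5]/[N+](=O)[O-]>>C[C@H:2]1[C@H:3]2OC(=O)[C@H:9]([CH:8]=[CH:6]2)[C@@H:5]1[N+](=O)[O-]`. The left-hand molecule is a six-membered ring that holds a ring oxygen and a carbonyl group. In it, C3 sits next to the ring oxygen, C9 sits next to the carbonyl carbon, and C6 and C8 lie between them. On the other partner, C2 carries a methyl group and C5 carries the nitro group. The step drawn here, read from left to right, is a Diels-Alder reaction of a 2-pyrone with an alkene. C9-C5 and C3-C2 are the new bonds. C8-C6 rises to a double bond, while C9-C8 and C6-C3 drop to a single bond. C5-C2 drops to a single bond too.

From these structures one would expect the nitro group on C5 to pull electron density out of the alkene. That should make the alkene reactive toward an electron-rich partner. The forecaster judged the ring partner to be a poor one because its ring oxygen and carbonyl group compete for the conjugation. It reasoned that the ring would give up its special stabilisation on reaction, and it expected that loss to raise the barrier. On the energy of reaction, the forecaster argued that two new sigma bonds in place of two pi bonds should release energy. It thought that the lost ring stabilisation and the bicyclic lactone product should reduce that driving force.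

So how high is the climb? Unless the sentence names something else, read every energy as electronic energy at ωB97M-V/def2-TZVP on geometries from B3LYP-D3(BJ)/def2-SVP in the gas phase and every barrier as measured from the separated molecules. The saddle point of this step carries an 18.9 kcal/mol barrier in electronic energy above the separated molecules at ωB97M-V/def2-TZVP//B3LYP-D3(BJ)/def2-SVP in the gas phase. The blind forecast of 21.0 kcal/mol for the barrier in electronic energy above the separated molecules at ωB97M-V/def2-TZVP//B3LYP-D3(BJ)/def2-SVP in the gas phase came out 2.1 kcal/mol too high.

Now the starting point of that count. One saddle point can carry more than one number. The same saddle point also shows a 26.8 kcal/mol barrier in electronic energy above the complex of the two partners at ωB97M-V/def2-TZVP//B3LYP-D3(BJ)/def2-SVP in the gas phase. The distance between the two zeros can also be read at the level that built the structures. Counted from the complex of the two partners the barrier in electronic energy at B3LYP-D3(BJ)/def2-SVP in the gas phase is 10.5 kcal/mol higher than counted from the separated molecules. One caution: in a basis of this size each partner borrows the other's basis functions once the two are close, which lowers the complex and the transition state by a few kcal/mol against the separated molecules (basis-set superposition).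

Next, hold the structures still and swap only the method that scores them. One set of structures, the saddle point and the minima on both sides as optimised at B3LYP-D3(BJ)/def2-SVP, gives a barrier in electronic energy above the separated molecules in the gas phase of 14.2 kcal/mol at B3LYP-D3(BJ)/def2-SVP, 19.2 kcal/mol at B3LYP-D3(BJ)/def2-TZVP, 15.2 kcal/mol at PBE0-D3(BJ)/def2-TZVP and 18.9 kcal/mol at ωB97M-V/def2-TZVP. For the one functional that appears with both basis sets, from B3LYP-D3(BJ)/def2-SVP to B3LYP-D3(BJ)/def2-TZVP//B3LYP-D3(BJ)/def2-SVP the barrier, counted from the separated molecules, rises by 5.0 kcal/mol; both barriers are in electronic energy in the gas phase.

What remains is where the step leads. The path ends with a reaction energy of -14.0 kcal/mol in electronic energy between the minima at the two ends of the path at B3LYP-D3(BJ)/def2-SVP in the gas phase. The same minima give a reaction energy of -21.4 kcal/mol in electronic energy between the minima at the two ends of the path at ωB97M-V/def2-TZVP//B3LYP-D3(BJ)/def2-SVP in the gas phase. The separate molecules show a reaction energy of -29.3 kcal/mol in electronic energy between the separate, relaxed molecules of the two sides at ωB97M-V/def2-TZVP//B3LYP-D3(BJ)/def2-SVP in the gas phase. The blind forecast of -14.0 kcal/mol for the reaction energy in electronic energy between the separate, relaxed molecules of the two sides at ωB97M-V/def2-TZVP//B3LYP-D3(BJ)/def2-SVP in the gas phase came out 15.3 kcal/mol too high.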